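`N[C:5](=O)[O:6][CH2:4]O`

Bonds to make and break at C4, C5, O6 and H4: what does `N[C:5](=O)[O:6][CH2:4]O>>O[CH:4]=[O:6].N[CH:5]=O` ask for? In this step, as in every member of its class, a carbon-hydrogen bond forms, a carbon-hydrogen bond breaks, a carbon-oxygen bond breaks and a carbon-oxygen single bond becomes a double bond; the members are steps that start from one molecule, all from two public data sets and recomputed here. The sorting looks at the changing bonds and at which of them share an atom, at nothing beyond in the molecule; the members hold up to 9 non-hydrogen atoms.

What is the starting molecule? It is hydroxymethyl carbamate, neutral as drawn. C5 is the carbonyl carbon of the carbamate group, and it carries an amino group, a doubly bonded oxygen and O6. O6 bridges C5 and C4. C4 carries a hydroxyl group, a plain hydrogen and H4, while C5 carries no hydrogen at all. You can see that the carbon giving up H4 and the carbon receiving it are the two neighbours of O6, so H4 has to cross from one side of that oxygen to the other.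

Now label the changes. C4-H4 breaks and C5-H4 forms, in the same step. C5-O6 breaks, and that parts the skeleton in two. C4-O6 rises to a double bond. Where are the reacting atoms at the saddle point? C4, O6, C5 and H4 form a ring of four atoms there.

What do you get? Two molecules: formic acid, with C4 now a carbonyl carbon bearing O6, and formamide, with the former H4 now on C5.

On geometries from B3LYP-D3(BJ)/def2-SVP throughout: electronic energies in the gas phase, with barriers from the minimum at the reactant end of the path. From B3LYP-D3(BJ)/def2-SVP to ωB97M-V/def2-TZVP this step's barrier goes from 79.1 kcal/mol to 80.4 kcal/mol: by +1.3 kcal/mol. The 64 steps of its class computed alike show +2.5 kcal/mol in the median for that change, eight of ten between +1.3 kcal/mol and +4.9 kcal/mol: this step lies at the lower edge of that span. The barrier at ωB97M-V/def2-TZVP of a next step computed alike is estimated by its barrier at B3LYP-D3(BJ)/def2-SVP with the class's median added, give or take 2.4 kcal/mol: in the class itself that held for eight of ten or more of the steps. With nothing added this step's barriers at B3LYP-D3(BJ)/def2-SVP and at ωB97M-V/def2-TZVP lie 1.3 kcal/mol apart; the class's median added gives a sum of 81.6 kcal/mol, 1.2 kcal/mol away: within the allowance. This step belongs to the 64 steps counted.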